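Question: along which path does the reaction `C[NH:9][CH3:1].[H]/[N:7]=[N:3]\C(C)(N)N>>C[N:9]=[CH2:1].CC(N)(N)[NH:3][NH2:7]` run, and where on that path does its barrier lie?

Answer: at the transition state the reacting atoms form a ring of six atoms, namely C1, H1, N7, N3, H9 and N9, with N9 joined back to C1. The members of this ring can be read off the drawn structures. In the amine `C[NH:9][CH3:1]`, N9 carries H9 and two methyl groups, and C1 is the carbon of one of these groups, with H1 among its three hydrogens. In the second reactant `[H]/[N:7]=[N:3]\C(C)(N)N`, N3 and N7 are joined by a double bond; N7 carries one hydrogen, and N3 is bonded to a carbon that holds a methyl group and two amino groups. On the product side stand `C=NC` and `CC(N)(N)NN`.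

Setting the two sides against each other gives the list of changes. N7-H1 forms and N3-H9 forms. C1-H1 breaks and N9-H9 breaks. C1-N9 rises to a double bond, and N3-N7 drops to a single bond. So H1 passes from a carbon to a nitrogen, and H9 passes from one nitrogen to another. The two hydrogens leave neighbouring atoms of the amine and arrive on neighbouring atoms of the second reactant.

Three things stay open at this stage. Where on the path does the transition state lie? How high is the barrier there? And do the bonds to the two hydrogens change together, or one after the other?

To answer these, the path is followed from the reactant end. Bond orders are Wiberg bond orders in the IAO basis. As for the energies, unless something else is named, an energy here is an electronic energy at B3LYP-D3(BJ)/def2-SVP in the gas phase, and a barrier is counted from the complex of the two partners. The atoms to look at are the two hydrogens in the ring, each with the heavy atom that holds it and the heavy atom that receives it, which makes four distances and four bond orders at every point.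

At 24% of the stretch of the path in which the bonds change the electronic energy at B3LYP-D3(BJ)/def2-SVP in the gas phase is 19.0 kcal/mol above the complex of the two partners, with N7-H1 at 1.70 Å (bond order 0.10), N3-H9 at 1.74 Å (0.08), C1-H1 at 1.13 Å (0.84), N9-H9 at 1.00 Å (0.84).

The next place to look at is the top of the path. The transition state lies at 55% of the stretch of the path in which the bonds change, and judged by how far the bond changes have come, the transition state is central. How high is this saddle point? Its height is a barrier of 37.7 kcal/mol in electronic energy above the complex of the two partners at B3LYP-D3(BJ)/def2-SVP in the gas phase. Beside it stands a barrier of 48.1 kcal/mol in electronic energy above the complex of the two partners at ωB97M-V/def2-TZVP//B3LYP-D3(BJ)/def2-SVP in the gas phase.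

At the saddle point, each bond on the side of H1 can be set against each bond on the side of H9. At the transition state, N7-H1 is further along than N3-H9, and N7-H1 is further along than N9-H9 at the transition state. At the transition state, N3-H9 is less advanced than C1-H1, and at the transition state, N9-H9 is less advanced than C1-H1.

The same four bonds can also be placed along the whole stretch. For H1, N7-H1 is half changed at 49% of the stretch of the path in which the bonds change, and C1-H1 is half changed at 49% of that stretch. For H9, N3-H9 is half changed at 62% of that stretch, and N9-H9 is half changed at 62% of that stretch. How many stages does the path pass through? The path runs in one stage.

Past the saddle point, the four ring distances and their bond orders are the things to look at once more.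

At 99% of the stretch of the path in which the bonds change the electronic energy at B3LYP-D3(BJ)/def2-SVP in the gas phase is 13.9 kcal/mol above the complex of the two partners, with N7-H1 at 1.02 Å (bond order 0.91), N3-H9 at 1.04 Å (0.81), C1-H1 at 2.18 Å (0.02), N9-H9 at 1.67 Å (0.11). At 99% of that stretch the path is not yet at its end: the energy there lies 13.1 kcal/mol above the minimum at the product end of the path. The step has a 0.8 kcal/mol reaction energy in electronic energy between the minima at the two ends of the path at B3LYP-D3(BJ)/def2-SVP in the gas phase.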